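Two azides, `C[Si](C)(C)[N:8]=[N+:5]=[N-:3]` and `Cc1ccc([N:8]=[N+:5]=[N-:3])cc1`, meet the same enal, `C/[CH:1]=[CH:2]/C=O`. What can be read from the drawings alone? The azide chain runs N8, N5, N3, and the varied group sits on N8: a trimethylsilyl group in one member, a 4-methylphenyl group in the other. In the enal, C1 bears the methyl group and C2 bears the aldehyde group. N8 gains a bond to C2, and N3 gains a bond to C1. The change therefore stands directly on an atom that gains a bond, while N3 lies at the far end of the azide.

What could be concluded from the structures before any energy is known? The forecaster reasoned that the trimethylsilyl group would push electron density through the azide onto N3. It reasoned that this would raise the azide's filled orbital more effectively than the 4-methylphenyl ring could, a premise that is probably mistaken, since a conjugated aryl ring normally raises that orbital more than a silyl group does. The forecaster argued that the ring would lose part of its conjugation with the azide on the way to the transition state. The forecaster expected silicon to have no such conjugation to sacrifice. The forecaster judged that the three methyl groups on silicon would add a small penalty. The forecaster concluded that the trimethylsilyl member would have the lower barrier and it guessed a definite figure for the gap.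

Unless something else is named, an energy here is an electronic energy at ωB97M-V/def2-TZVP on geometries from B3LYP-D3(BJ)/def2-SVP in the gas phase, and a barrier is counted from the separated molecules. On the order of the two members, the blind forecast that the trimethylsilyl member would have the lower barrier does not hold: the barrier in electronic energy above the separated molecules at ωB97M-V/def2-TZVP//B3LYP-D3(BJ)/def2-SVP in the gas phase for the 4-methylphenyl member, 19.5 kcal/mol, is lower than that for the trimethylsilyl member, 21.0 kcal/mol. The blind forecast of 2.5 kcal/mol for the gap by which the trimethylsilyl member would lie below the other, both barriers taken in electronic energy above the separated molecules at ωB97M-V/def2-TZVP//B3LYP-D3(BJ)/def2-SVP in the gas phase, came out 4.0 kcal/mol too large. Any account of this pair has to start from one difference: the barrier in electronic energy above the separated molecules at ωB97M-V/def2-TZVP//B3LYP-D3(BJ)/def2-SVP in the gas phase of the 4-methylphenyl member lies 1.5 kcal/mol below that of the trimethylsilyl member.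

What has to be examined at the transition states? The varied group stands on N8. The bond to ask about is N8-C2. How long is it in each member? N8-C2 at the transition state of the trimethylsilyl member, 2.10 Å, is shorter than that bond at the transition state of the 4-methylphenyl member, 2.15 Å.

Does that contrast reach the other end of the azide, and does it extend to the overall progress of the two new bonds? Those questions need a definition: bond orders are Wiberg bond orders in the IAO basis, at B3LYP-D3(BJ)/def2-SVP. The two members are about the same in the N3-C1 distance, the mean share of their change in bond order that the two forming bonds have made and the synchronicity, all at the transition state.

How do the two new bonds compare within each member? N3-C1 at the transition state of the trimethylsilyl member, 1.99 Å, is shorter than N8-C2, 2.10 Å, and N3-C1 at the transition state of the 4-methylphenyl member, 2.02 Å, is shorter than N8-C2, 2.15 Å.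

Where does the step end? Each product holds a ring of five atoms, N8, N5, N3, C1 and C2, with the varied group still on N8. The reaction energy in electronic energy between the separate, relaxed molecules of the two sides at ωB97M-V/def2-TZVP//B3LYP-D3(BJ)/def2-SVP in the gas phase for the 4-methylphenyl member, -26.8 kcal/mol, is lower than that for the trimethylsilyl member, -20.7 kcal/mol.

One check is left for a sceptic: what do the barriers look like at the level that supplied the geometries? The barrier in electronic energy above the separated molecules at B3LYP-D3(BJ)/def2-SVP in the gas phase for the 4-methylphenyl member, 13.0 kcal/mol, is lower than that for the trimethylsilyl member, 14.1 kcal/mol.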